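The bonds to be made and broken are read off the drawn reaction `C[C:5](C(N)[C:7](O)=[O:6])([NH2:9])[CH3:8]>>[H]/[N:9]=[C:5](\C)C(N)[C:7](O)([OH:6])[CH3:8]`: C8-C7 and O6-H9 are new, while C5-C8 and N9-H9 are lost. The steps of one class all share one pattern of changing bonds between the same elements; in this step a carbon-carbon bond forms, a hydrogen-oxygen bond forms, a carbon-carbon bond breaks, a hydrogen-nitrogen bond breaks, a carbon-nitrogen single bond becomes a double bond and a carbon-oxygen double bond becomes a single bond; the members are steps that start from one molecule, taken from a public data set and computed anew. The class takes in which changing bonds share an atom and leaves out all else in a structure; in size the members go up to 10 non-hydrogen atoms. The reactant is a diamino acid on a four-carbon chain. C5 bears an unlabelled methyl group, the methyl group of C8, the amino nitrogen N9 and an unlabelled chain carbon, which itself carries the second amino group and links C5 to C7. C7 is the carboxyl carbon, with the doubly bonded O6 and a hydroxyl group. N9 carries two hydrogens, H9 among them. The methyl group of C8 passes from C5 to C7, and H9 passes from N9 to O6 in the same step. C5-N9 rises to a double bond, and C7-O6 drops to a single bond. At the saddle point C5, C8, C7, O6, H9 and N9 form a ring of six atoms. The product is an imine with a single hydrogen left on N9, and C7 now bears the methyl group of C8 and two hydroxyl groups, one of them made of O6 and H9. Geometries from B3LYP-D3(BJ)/def2-SVP; on them electronic energies in the gas phase, barriers from the minimum at the reactant end of the path. This step's barrier reads 69.8 kcal/mol at B3LYP/def2-SVP and 69.4 kcal/mol at B3LYP-D3(BJ)/def2-SVP, a move by -0.4 kcal/mol. The 60 steps of its class computed alike show -0.8 kcal/mol in the median for that change, eight of ten between -2.0 kcal/mol and +0.3 kcal/mol: this step lies inside that span. Here the allowance outweighs the class's median move, -0.8 kcal/mol; take the barrier at B3LYP/def2-SVP of a next step computed alike and add the median of its class; the barrier at B3LYP-D3(BJ)/def2-SVP should lie within 1.2 kcal/mol of that: the sum lay that near in eight of ten or more of the steps counted. With nothing added this step's barriers at B3LYP/def2-SVP and at B3LYP-D3(BJ)/def2-SVP lie 0.4 kcal/mol apart; the sum with the median, 69.0 kcal/mol, is 0.4 kcal/mol off, within the allowance. The 60 steps counted include this step.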